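The bond to be made in `CC(C)(C)[C:6](=[O:2])[CH-:8][N+:4]#[C:5]c1ccoc1>>CC(C)(C)[c:6]1[o:2][c:5](-c2ccoc2)[n:4][cH:8]1` is C5-O2: the carbonyl oxygen O2 reaches the carbon C5, which carries the furan ring. No bond has to break outright. C6-O2, drawn double, drops to a single bond. C8-C6 rises to a double bond. C5-N4, drawn triple, is drawn double in the product. The reactant has a formal plus charge on N4 and a formal minus charge on C8; the product is drawn with neither. The product has a five-membered ring.

The step drawn here, read from left to right, is a ring closure of a C-acyl nitrile ylide to an oxazole.

How high is the saddle point on the way there? From which point is that height counted? How far does the number move with the level of theory, and with a solvent around the molecule? And where does the step end?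

The height comes first. For this step, the level is ωB97M-V/def2-TZVP//B3LYP-D3(BJ)/def2-SVP in the gas phase, the energies are given in electronic energy and a barrier is counted from the reactant at its lowest located minimum, unless something else is named. Over the saddle point, the calculation has a 0.7 kcal/mol barrier at ωB97M-V/def2-TZVP//B3LYP-D3(BJ)/def2-SVP in the gas phase, in electronic energy, above the reactant at its lowest located minimum.

That count starts from one zero. The path also begins at a minimum of its own, and a zero can be placed there too. Counted from that point, the step has a 0.7 kcal/mol barrier at ωB97M-V/def2-TZVP//B3LYP-D3(BJ)/def2-SVP in the gas phase, in electronic energy, above the minimum at the reactant end of the path.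

Next comes the level of theory. What does each choice give? In the calculation, on the geometries optimised at B3LYP-D3(BJ)/def2-SVP, the saddle point's and those of the minima on both sides, the barrier in electronic energy above the reactant at its lowest located minimum in the gas phase comes to 1.0 kcal/mol at B3LYP-D3(BJ)/def2-SVP, 1.7 kcal/mol at B3LYP/6-31G(d), 0.7 kcal/mol at M06-2X/def2-TZVP, 1.5 kcal/mol at ωB97X-D/6-311+G(d,p) and 0.7 kcal/mol at ωB97M-V/def2-TZVP.

How far does each stand from the level of the geometries? For the first of them, set against B3LYP-D3(BJ)/def2-SVP, B3LYP/6-31G(d)//B3LYP-D3(BJ)/def2-SVP moves the barrier, counted from the reactant at its lowest located minimum, by 0.7 kcal/mol: the two values count as about the same; both barriers are in electronic energy in the gas phase. In the same comparison, set against B3LYP-D3(BJ)/def2-SVP, M06-2X/def2-TZVP//B3LYP-D3(BJ)/def2-SVP moves the barrier, counted from the reactant at its lowest located minimum, by 0.3 kcal/mol: the two values count as about the same; both barriers are in electronic energy in the gas phase. The third comparison runs the same way: set against B3LYP-D3(BJ)/def2-SVP, ωB97X-D/6-311+G(d,p)//B3LYP-D3(BJ)/def2-SVP moves the barrier, counted from the reactant at its lowest located minimum, by 0.5 kcal/mol: the two values count as about the same; both barriers are in electronic energy in the gas phase.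

What does a surrounding continuum do to the barrier? The first solvent comes in two models. In one of them, the barrier, counted from the reactant at its lowest located minimum, rises by 1.5 kcal/mol on the way from the gas phase into a conductor-like polarizable continuum model of acetonitrile, at B3LYP-D3(BJ)/def2-SVP, in electronic energy. In the other, the barrier, counted from the reactant at its lowest located minimum, rises by 1.5 kcal/mol on the way from the gas phase into the SMD (solvation model based on density) continuum model of acetonitrile, at B3LYP-D3(BJ)/def2-SVP, in electronic energy.

The second solvent also comes in two models. With the first, the barrier, counted from the reactant at its lowest located minimum, moves by 0.8 kcal/mol on the way from the gas phase into a conductor-like polarizable continuum model of toluene, at B3LYP-D3(BJ)/def2-SVP, in electronic energy: the two values count as about the same. With the second, the barrier, counted from the reactant at its lowest located minimum, rises by 1.1 kcal/mol on the way from the gas phase into the SMD (solvation model based on density) continuum model of toluene, at B3LYP-D3(BJ)/def2-SVP, in electronic energy.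

Where does the step lead once the ring has closed? The step ends with a reaction energy of -50.4 kcal/mol at ωB97M-V/def2-TZVP//B3LYP-D3(BJ)/def2-SVP in the gas phase, in electronic energy, between the minima at the two ends of the path. It also carries a reaction energy of -42.2 kcal/mol at B3LYP-D3(BJ)/def2-SVP in the gas phase, in electronic energy, between the minima at the two ends of the path.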